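Which groups sit on the reacting atoms of `C[C:4]([CH:2]=[CH2:3])=[CH2:9].CC(=O)OC[CH:8]=[O:6]>>CC(=O)OC[C@@H:8]1[CH2:3][CH:2]=[C:4](C)[CH2:9][O:6]1`? C4 bears a methyl group and is bonded to C2 and C9. C3 and C9 are the two methylene ends of the diene. The aldehyde carbon C8 carries the acetoxymethyl group and a double bond to O6. C3-C8 forms and C9-O6 forms, so a ring of six atoms closes. C2-C4 rises to a double bond, while C3-C2, C4-C9 and C8-O6 each drop to a single bond.

The step drawn here, read from left to right, is a hetero-Diels-Alder reaction of a diene with a heterodienophile.

How high should the climb be? The forecaster judged the aldehyde only mildly activated and the diene only mildly enriched by its methyl group. It reasoned that the methyl group would enrich C9 most, and that C9 would bond more naturally to C8. The forecaster expected the drawn link from C9 to O6 to give up part of the polar stabilization and to push the barrier up.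

What about the end of the path? The forecaster reasoned that trading pi bonds for sigma bonds would release energy. It argued that the strong carbonyl pi bond would keep the gain under that of an all-carbon cycloaddition. The more substituted new alkene should add a little stability.

To what do the energies refer? Unless the sentence names something else, read every energy as electronic energy at ωB97M-V/def2-TZVP on geometries from B3LYP-D3(BJ)/def2-SVP in the gas phase and every barrier as measured from the separated molecules.

So how high is the saddle point? The step faces a barrier that comes to 24.8 kcal/mol in electronic energy above the separated molecules at ωB97M-V/def2-TZVP//B3LYP-D3(BJ)/def2-SVP in the gas phase. The blind forecast of 27.0 kcal/mol for the barrier in electronic energy above the separated molecules at ωB97M-V/def2-TZVP//B3LYP-D3(BJ)/def2-SVP in the gas phase turned out 2.2 kcal/mol too high.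

Is the bare electronic energy enough to answer the question? Zero-point energy is the vibrational energy that a molecule keeps even in its lowest state. The calculation now arrives at a barrier that comes to 26.7 kcal/mol in electronic energy with zero-point energy above the separated molecules at ωB97M-V/def2-TZVP//B3LYP-D3(BJ)/def2-SVP in the gas phase.

And the thermal terms? Enthalpy brings a barrier that comes to 26.0 kcal/mol in enthalpy above the separated molecules at ωB97M-V/def2-TZVP//B3LYP-D3(BJ)/def2-SVP in the gas phase.

What happens once free energy is the measure? Here the step shows a barrier that comes to 38.8 kcal/mol in free energy (harmonic, 1 atm) above the separated molecules at ωB97M-V/def2-TZVP//B3LYP-D3(BJ)/def2-SVP in the gas phase.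

Does the treatment of low modes matter? The Grimme treatment yields a barrier that comes to 40.1 kcal/mol in free energy (low modes after Grimme, 1 atm) above the separated molecules at ωB97M-V/def2-TZVP//B3LYP-D3(BJ)/def2-SVP in the gas phase.

Which standard state, though? The harmonic treatment yields a barrier that comes to 36.9 kcal/mol in free energy (harmonic, 1 M) above the separated molecules at ωB97M-V/def2-TZVP//B3LYP-D3(BJ)/def2-SVP in the gas phase, and the Grimme treatment yields a barrier that comes to 38.2 kcal/mol in free energy (low modes after Grimme, 1 M) above the separated molecules at ωB97M-V/def2-TZVP//B3LYP-D3(BJ)/def2-SVP in the gas phase.

Where does the step lead? The path ends with a -25.3 kcal/mol reaction energy in electronic energy between the minima at the two ends of the path at ωB97M-V/def2-TZVP//B3LYP-D3(BJ)/def2-SVP in the gas phase. The same path shows a -23.7 kcal/mol reaction energy in electronic energy between the minima at the two ends of the path at B3LYP-D3(BJ)/def2-SVP in the gas phase. The two sides show a -28.4 kcal/mol reaction energy in electronic energy between the separate, relaxed molecules of the two sides at ωB97M-V/def2-TZVP//B3LYP-D3(BJ)/def2-SVP in the gas phase. The blind forecast of -19.0 kcal/mol for the reaction energy in electronic energy between the separate, relaxed molecules of the two sides at ωB97M-V/def2-TZVP//B3LYP-D3(BJ)/def2-SVP in the gas phase turned out 9.4 kcal/mol too high.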